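Have a look at the reactant, `COC(=O)CC1(C)C[C:5](=[O+:8][O-:2])C1`, and start with what sits around the reacting atoms. The carbon ring here has four members. C5 is one of them, and both of its ring neighbours are methylene groups. Outside the ring, C5 carries a double bond to O8, which bears the formal positive charge, and O8 is bonded to O2, which bears the formal negative charge. The ring carbon opposite C5 holds a methyl group and a methylene group that leads to the ester group. None of the atoms in that side chain is labelled as reacting.

Now you read the other side of the arrow, `COC(=O)CC1(C)C[C:5]2(C1)[O:8][O:2]2`. As drawn, from left to right, this step is a closure of a carbonyl oxide to a dioxirane. The drawn product has no formal charges, and its four-membered carbon ring shares one atom with a three-membered ring containing two oxygens.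

What has to change? C5-O2 forms, and C5-O8 drops to a single bond. So the questions for you are these. How long is the new bond at the transition state? How much has each of the two bonds changed by then? What happens to the charges on the two atoms being joined? And how high is the climb?

Take the geometry to begin with. The optimised saddle structure has C5-O2 at 1.99 Å at the transition state, and the closed ring has C5-O2 at 1.39 Å at the product end of the path.

Before we go on to bonding, you need one convention: bond orders are Wiberg bond orders in the IAO basis and charges are IAO charges, at B3LYP-D3(BJ)/def2-SVP. What do the two bonds look like at the saddle point? There you find C5-O2 with a bond order of 0.36 at the transition state, alongside C5-O8 with a bond order of 1.38. How far along is the new bond, then? In the calculation, C5-O2 has covered 14% of the way to its product bond order. The saddle point is early. The path runs in one stage.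

What about the charges on the atoms being joined? You start from C5 with a charge of 0.31 e at the reactant end of the path and O2 with a charge of -0.48 e. You arrive at C5 with a charge of 0.43 e at the transition state and O2 with a charge of -0.44 e.

Now for the energies, and here is the convention for them: unless something else is named, barriers are counted from the minimum at the reactant end of the path and given in electronic energy, in the gas phase, at PBE0-D3(BJ)/def2-SVP//B3LYP-D3(BJ)/def2-SVP. How high is the climb? The calculation puts it at a barrier that comes to 21.9 kcal/mol in electronic energy above the minimum at the reactant end of the path at PBE0-D3(BJ)/def2-SVP//B3LYP-D3(BJ)/def2-SVP in the gas phase. And where does the step end? It ends at a reaction energy of -23.0 kcal/mol in electronic energy between the minima at the two ends of the path at PBE0-D3(BJ)/def2-SVP//B3LYP-D3(BJ)/def2-SVP in the gas phase.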